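At the reactant end stand two separate molecules, the aryl azide `Cc1ccc([N:6]=[N+:8]=[N-:4])cc1` and the methylcyclopropene `C[C:1]1=[CH:7]C1`. In the azide, N6 carries the tolyl ring and is joined to the central N8, which is joined to the terminal N4. In the cyclopropene, C1 bears the methyl group and C7 bears a hydrogen, and a double bond links them inside the ring of three carbons.

The product is `Cc1ccc([N:6]2[N:8]=[N:4][C@@:1]3(C)C[C@@H:7]23)cc1`. Reading it against the starting molecules, N6-C7 forms and N4-C1 forms. N6-N8 and C7-C1 drop to single bonds, and C7-C1 now belongs both to the ring of three carbons and to a new ring of two carbons and three nitrogens. The whole change is `Cc1ccc([N:6]=[N+:8]=[N-:4])cc1.C[C:1]1=[CH:7]C1>>Cc1ccc([N:6]2[N:8]=[N:4][C@@:1]3(C)C[C@@H:7]23)cc1`. At the transition state the reacting atoms N6, N8, N4, C1 and C7 make up a ring of five atoms.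

Four things are open. How high is the climb? Where on the path does its top lie? How do the two new bonds stand relative to each other there? Does the path run through in one go, or does it pause on the way?

Two conventions come in ahead of any number. On the energies, barriers are counted from the complex of the two partners; unless something else is named they are given in electronic energy, in the gas phase, at B3LYP-D3(BJ)/def2-SVP. On the bonds, by bond order is meant the Wiberg bond order in the IAO basis.

The place to look at the start of the stretch is the pair of gaps between the ends of the azide and the two alkene carbons: at 3% of the stretch of the path in which the bonds change the electronic energy at B3LYP-D3(BJ)/def2-SVP in the gas phase is 10.7 kcal/mol above the complex of the two partners, with N6-C7 at 2.50 Å (bond order 0.06), N4-C1 at 2.60 Å (0.05).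

Next comes the top of the climb. The calculation finds a barrier in electronic energy above the complex of the two partners at B3LYP-D3(BJ)/def2-SVP in the gas phase that comes to 16.3 kcal/mol. A single-point energy on the same geometry yields a barrier in electronic energy above the complex of the two partners at ωB97M-V/def2-TZVP//B3LYP-D3(BJ)/def2-SVP in the gas phase that comes to 20.2 kcal/mol.

Where does this top lie? By the computed path, the transition state lies at 31% of the stretch of the path in which the bonds change. Judged by how far the bond changes have come, the transition state is early.

Which of the two new bonds has come further at that point? N4-C1 and N6-C7 are about equally far along at the transition state.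

Each bond also has a midpoint of its own to be located. In the calculation, N4-C1 reaches half of its change at 50% of the stretch of the path in which the bonds change, and N6-C7 reaches half of its change at 54% of that stretch.

Is there a pause anywhere between the two ends? The path runs in one stage.

What remains is the product end, where the same two contacts are to be read again, now as bonds of the new ring: at 97% of the stretch of the path in which the bonds change the electronic energy at B3LYP-D3(BJ)/def2-SVP in the gas phase is 30.1 kcal/mol below the complex of the two partners, with N6-C7 at 1.60 Å (bond order 0.92), N4-C1 at 1.50 Å (0.98).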